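Which bonds change in this step, and what can I take from its barrier for a next step of its kind? Start with what sits at the reacting atoms in `COC(=O)O[C:9]1=[CH:3][CH:6]=[CH:2][S:7][C:8]1(C)C>>COC(=O)O[C:9](/[CH:3]=[CH:6]\[CH:2]=[S:7])=[C:8](C)C`: C8 bears two methyl groups, and its ring neighbour C9 bears the oxygen of a methyl carbonate group. As drawn, from left to right, this step is a six-electron ring opening of a 2H-thiopyran, in which the bond from sulfur to the saturated ring carbon breaks, to an open-chain thiocarbonyl compound with a cis middle double bond. The ring of the reactant holds six atoms, in the order S7, C2, C6, C3, C9, C8, with double bonds drawn between C9 and C3 and between C6 and C2. Sulfur is joined to C2 and C8, and each of C2, C6 and C3 carries one hydrogen. The bond that breaks is S7-C8. C9-C3 drops to a single bond, and C6-C2 drops to a single bond. S7-C2 rises to a double bond, C3-C6 rises to a double bond, and C8-C9 rises to a double bond. S7 is now one end of the chain, and C8 with its two methyl groups is the other. Barriers from the reactant at its lowest located minimum, in electronic energy, in the gas phase, on geometries optimised at B3LYP-D3(BJ)/def2-SVP. From B3LYP/def2-SVP to B3LYP-D3(BJ)/def2-SVP this step's barrier goes from 24.0 kcal/mol to 23.8 kcal/mol: by -0.2 kcal/mol. The moves of 290 steps computed alike in its class have the median +0.1 kcal/mol; eight of ten are found in the span from -0.1 kcal/mol to +0.5 kcal/mol: this step lies under the lower end of that span. In the median the class hardly moves, by +0.1 kcal/mol: what matters is the allowance; for a next step of this class computed alike, add the class's median to its barrier at B3LYP/def2-SVP and allow 0.4 kcal/mol either way for the barrier at B3LYP-D3(BJ)/def2-SVP: the sum lay that near in eight of ten or more of the steps counted. If nothing is added, this step's barrier at B3LYP/def2-SVP is 0.2 kcal/mol off the one at B3LYP-D3(BJ)/def2-SVP; the sum comes to 24.1 kcal/mol with the median, 0.3 kcal/mol away: within the allowance; on this step the median added makes the miss larger, not smaller; the allowance is the longer of the span's two sides from the median, so a step beyond the end nearer the median can still lie within the allowance. The 290 steps counted include this step. This step's barrier is better taken from ωB97M-V/def2-TZVP, which on the same geometries gives 31.3 kcal/mol.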